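`C/[N:4]=[CH:5]/[CH:8]=[CH:9]\[CH3:7]`

How does H7 travel in the step `C/[N:4]=[CH:5]/[CH:8]=[CH:9]\[CH3:7]>>C[NH:4]/[CH:5]=[CH:8]\[CH:9]=[CH2:7]`, and what does the path cost in energy?

N4 carries a methyl group and is double-bonded to C5, which bears one hydrogen and is joined to C8. C8 is double-bonded to C9, and C9 carries the methyl carbon C7, which holds H7. In the drawn product N4 bears both the former H7 and its methyl group, and C7 has become a methylene end on C9. H7-C7 breaks and H7-N4 forms in the same step. C5-N4 drops to a single bond, C8-C5 rises to a double bond, C9-C8 drops to a single bond and C7-C9 rises to a double bond. The step drawn here, read from left to right, is a [1,5] sigmatropic shift of hydrogen from a methyl group, cis to the imine carbon and facing the lone pair of nitrogen, to the nitrogen of a 1-azadiene, giving a dienamine.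

From these structures the forecaster reasoned that H7 would be shared between C7 and N4 at the transition state, and that no intermediate would form. It expected H7-C7 to break and H7-N4 to form together, in a single stage. The forecaster argued that the electronegative nitrogen end should bring the barrier below that of an all-carbon chain, but that the transfer should still be expensive. It expected the two ends of the path to lie close in energy, and it concluded that the transition state should be central.

For the numbers that come next, unless the sentence names something else, read every energy as electronic energy at B3LYP-D3(BJ)/def2-SVP in the gas phase and every barrier as measured from the minimum at the reactant end of the path. Bond orders are Wiberg bond orders in the IAO basis. The atoms to watch are H7, C7 and N4: 3% of the way along the stretch of the path in which the bonds change, the electronic energy at B3LYP-D3(BJ)/def2-SVP in the gas phase lies 9.9 kcal/mol above the minimum at the reactant end of the path; H7-N4 measures 1.87 Å (bond order 0.06), H7-C7 measures 1.10 Å (0.87).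

Where does the transition state lie? 42% of the stretch of the path in which the bonds change lies before the transition state. The blind forecast that the transition state would be central holds: judged by how far the bond changes have come at the transition state, 51% on average (under 40% early, over 60% late), the transition state is central; the per cent of the stretch says where it lies on the way, which is another measure. The calculation gives a barrier of 29.4 kcal/mol in electronic energy above the minimum at the reactant end of the path at ωB97M-V/def2-TZVP//B3LYP-D3(BJ)/def2-SVP in the gas phase. The path itself has a barrier of 26.0 kcal/mol in electronic energy above the minimum at the reactant end of the path at B3LYP-D3(BJ)/def2-SVP in the gas phase. The blind forecast of 37.0 kcal/mol for the barrier in electronic energy above the minimum at the reactant end of the path at B3LYP-D3(BJ)/def2-SVP in the gas phase was 11.0 kcal/mol too high.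

Do H7-C7 and H7-N4 change together or one after the other? H7-C7 has made half of its change by 41% of the stretch of the path in which the bonds change, and H7-N4 has made half of its change by 43% of that stretch. H7-C7 and H7-N4 are about equally far along at the transition state. The blind forecast that the two bonds would change together along the path is left without a verdict here. On the shape of the profile, the forecast that the path would run in one stage holds: the path runs in one stage.

Now H7-N4 and H7-C7 again: 77% of the way along the stretch of the path in which the bonds change, the electronic energy at B3LYP-D3(BJ)/def2-SVP in the gas phase lies 13.0 kcal/mol above the minimum at the reactant end of the path; H7-N4 measures 1.03 Å (bond order 0.80), H7-C7 measures 1.81 Å (0.08). The path goes on beyond the point at 77% of that stretch: the energy there is still 10.6 kcal/mol above the minimum at the product end of the path. Overall the step has a reaction energy that comes to 2.4 kcal/mol in electronic energy between the minima at the two ends of the path at B3LYP-D3(BJ)/def2-SVP in the gas phase.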